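The question is which bonds change between the labelled atoms of this step, and what barrier it has in two kinds of calculation: `COC(=O)[C:8]#[N+:6][S-:5].O=C(C1CC1)[CH:2]=[CH2:3]>>COC(=O)[C:8]1=[N:6][S:5][C@H:2](C(=O)C2CC2)[CH2:3]1`. The methyl ester group sits directly on C8, while S5, at the other end of the reacting chain, carries no further group. On the alkene, the carbonyl carbon of a cyclopropyl ketone sits directly on C2, and C3 is an unsubstituted methylene end. The step drawn here, read from left to right, is a 1,3-dipolar cycloaddition of a nitrile sulfide to an alkene. The nitrile sulfide is a chain of three reacting atoms, C8, N6 and S5, with a triple bond between C8 and N6, a formal positive charge on N6 and a formal negative charge on S5. The alkene is a vinyl ketone: C2 and C3 are joined by a double bond, C2 carries one hydrogen and the ketone carbonyl, and that carbonyl carbon also bears the cyclopropyl ring. Two bonds form. C8-C3 forms between the ester-bearing carbon and the methylene end of the alkene. S5-C2 forms between the sulfur and the alkene carbon that holds the ketone. C8-N6 drops to a double bond, and C3-C2 drops to a single bond. The ester group, the ketone carbonyl and the cyclopropyl ring stay as drawn. The product has a new five-membered ring of C8, N6, S5, C2 and C3, and the formal charges on N6 and S5 are gone. C2 is now a stereocentre, drawn with one configuration, and C3 is a ring methylene. The geometries come from B3LYP-D3(BJ)/def2-SVP; the barriers, electronic energies in the gas phase, count from the complex of the two partners. From the separated molecules this step's barrier at B3LYP-D3(BJ)/def2-SVP reads -3.0 kcal/mol: the minus sign means that the saddle point lies below them; they first bind to a complex 11.5 kcal/mol below them, and from that complex the barriers here are counted. The depth of the complex is no sharp number here: in a double-zeta basis close partners borrow each other's basis functions, and that lowers both the complex and the transition state by a few kcal/mol against the separated molecules. +2.1 kcal/mol: by so much this step's barrier moves from B3LYP-D3(BJ)/def2-SVP, 8.5 kcal/mol, to ωB97M-V/def2-TZVP, 10.6 kcal/mol. In its class, 667 steps computed alike, the same change comes to +2.8 kcal/mol in the median and to between +1.7 kcal/mol and +4.0 kcal/mol in eight of ten: this step lies inside that span. What to allow for on a next step of this class computed alike: 1.2 kcal/mol around the barrier at B3LYP-D3(BJ)/def2-SVP with the class's median added, as in eight of ten or more of these steps. On this step itself 8.5 kcal/mol with the median added gives 11.3 kcal/mol, 0.7 kcal/mol from the 10.6 kcal/mol at ωB97M-V/def2-TZVP: within that allowance; taken as it is, the barrier at B3LYP-D3(BJ)/def2-SVP misses that at ωB97M-V/def2-TZVP by 2.1 kcal/mol; this step is one of the 667 steps counted.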